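What could the forecaster see, and what could it not? It saw the structures of the two molecules, the bonds that change, the level and the medium. It saw no number from the calculation: no energy, no length, no bond order.

What is drawn? The step as drawn is `C[N+:1](=[CH2:3])[N-:2]C(=O)C(F)(F)F.COC(OC)[C:4]#[CH:9]>>COC(OC)[C:4]1=[CH:9][CH2:3][N:1](C)[N:2]1C(=O)C(F)(F)F`.

As drawn, from left to right, this step is a 1,3-dipolar cycloaddition of an azomethine imine to an alkyne.

Partner A is `[CH2:3]=[N+:1](C)[N-:2]C(=O)C(F)(F)F`, which bears N1, N2 and C3, and partner B is `[CH:9]#[C:4]C(OC)OC`, which bears C4 and C9. In partner A, C3 is a methylene end double-bonded to N1. N1 carries a methyl group and the formal positive charge, and N2 carries the trifluoroacetyl group and the formal negative charge. In partner B, C9 is the terminal carbon of the triple bond, and C4 carries a carbon with two methoxy groups. Two bonds form, C3-C9 and N2-C4, while C3-N1 drops to a single bond and C9-C4 drops to a double bond. The drawn product holds a five-membered ring.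

How high should the climb be? The forecaster reasoned that the trifluoroacetyl group would pull the lone pair of N2 into its carbonyl. It expected N2 to be a sluggish nucleophile and the dipole to be somewhat deactivated. The forecaster assumed that the alkyne was not strongly polarized. It concluded that the barrier should lie in the middle of the range for a dipole and an alkyne.

What should the forming bonds look like at the transition state? The forecaster reasoned that C3 and C9 were the best-matched termini. It expected C3-C9 to be the shorter of the two. It judged that N2-C4 should trail because it joins a delocalized amide nitrogen to a substituted carbon.

Where on the path should the transition state stand? The forecaster argued that turning a triple bond and a dipole into two new single bonds and a ring should release a large amount of energy. It concluded that the transition state should come early with both forming bonds still long.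

How long are the forming bonds in the calculation? The optimised saddle point has C3-C9 at 2.07 Å at the transition state. The forecast of 2.20 Å for C3-C9 was 0.13 Å too long, which counts as a hit. The same structure has N2-C4 at 2.50 Å. The forecast of 2.45 Å for N2-C4 was 0.05 Å too short, which counts as a hit. For comparison, the path ends with C3-C9 at 1.51 Å at the product end of the path and N2-C4 at 1.42 Å.

What moves at the saddle point? The structure has a single imaginary frequency of 398i cm-1. In that mode, C3-C9 makes up 83% of the stretching of the two forming bonds in the imaginary mode, and N2-C4 makes up 17% of the stretching of the two forming bonds in the imaginary mode.

How far have the bonds come? For this question, the bond orders are of Wiberg's kind, in the IAO basis and the charges are IAO charges, at B3LYP-D3(BJ)/def2-SVP. The forming bonds show a C3-C9 bond order of 0.40 at the transition state and an N2-C4 bond order of 0.18. The two bonds already present show a C3-N1 bond order of 1.38 and a C9-C4 bond order of 2.50. C3-C9 stands at 39% of its change in bond order, and N2-C4 stands at 17% of its change in bond order. The two forming bonds have made 28% of their change in bond order on average. The blind forecast that the transition state would be early holds: the saddle point is early.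

In what sequence do the bonds change? Along the path the bonds change in one stage, and along the path C3-C9 changes before N2-C4.

How much energy does the whole step involve? Here the level is ωB97M-V/def2-TZVP//B3LYP-D3(BJ)/def2-SVP in the gas phase, energies are told in electronic energy and a barrier is measured from the separated molecules, save where something else is named. The calculation gives a -61.6 kcal/mol reaction energy in electronic energy between the separate, relaxed molecules of the two sides at ωB97M-V/def2-TZVP//B3LYP-D3(BJ)/def2-SVP in the gas phase.

Which frontier orbitals face each other across the narrower gap? The gap from the HOMO of partner B to the LUMO of partner A at B3LYP-D3(BJ)/def2-SVP, 5.2 eV, is smaller than the gap from the HOMO of partner A to the LUMO of partner B at B3LYP-D3(BJ)/def2-SVP, 7.6 eV.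

What does the saddle point cost the two partners? The 15.3 kcal/mol of electronic energy to distort partner A, the 10.7 kcal/mol of electronic energy to distort partner B and the electronic interaction energy of -22.4 kcal/mol between them add up to the barrier of 3.6 kcal/mol in electronic energy above the separated molecules at B3LYP-D3(BJ)/def2-SVP in the gas phase.

How high is the barrier? Keeping the structures of the saddle point and of the minima on both sides as B3LYP-D3(BJ)/def2-SVP gave them, the barrier in electronic energy above the separated molecules in the gas phase is 3.6 kcal/mol at B3LYP-D3(BJ)/def2-SVP, 6.3 kcal/mol at M06-2X/6-31G(d), 2.9 kcal/mol at PBE0-D3(BJ)/def2-SVP, 10.0 kcal/mol at ωB97X-D/6-311+G(d,p) and 10.1 kcal/mol at ωB97M-V/def2-TZVP. The blind forecast of 15.0 kcal/mol for the barrier in electronic energy above the separated molecules at ωB97M-V/def2-TZVP//B3LYP-D3(BJ)/def2-SVP in the gas phase was 4.9 kcal/mol too high.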